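What can be read off the drawing alone? One molecule, the nitrone `COC(=O)C[N+:6](=[CH2:3])[O-:7]`, is common to both reactions: N6 carries a methylene with an ester group, and C3 carries hydrogens. The partner is `C/[CH:8]=[CH:2]/C(F)(F)F` in the trifluoromethyl member and `CO/[CH:2]=[CH:8]/C` in the methoxy member. Each alkene has a methyl group on C8. The group that varies stands on C2, an atom that gains a bond. The reactions as drawn are `COC(=O)C[N+:6](=[CH2:3])[O-:7].C/[CH:8]=[CH:2]/C(F)(F)F>>COC(=O)C[N:6]1[CH2:3][C@H:2](C(F)(F)F)[C@@H:8](C)[O:7]1` and `COC(=O)C[N+:6](=[CH2:3])[O-:7].CO/[CH:2]=[CH:8]/C>>COC(=O)C[N:6]1[CH2:3][C@@H:2](OC)[C@H:8](C)[O:7]1`. C3-C2 forms, O7-C8 forms, and a ring of five atoms closes.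

What should one group on C2 do? The forecaster reasoned that the methoxy group would push electron density onto C8. It expected this polarity to work against the bonds being formed. The forecaster thought the trifluoromethyl group would let C2 tolerate building negative charge, with the nitrone oxygen going to C8. It reasoned that this arrangement would suit the polarity of the alkene. The forecaster expected the trifluoromethyl member to have the lower barrier, and it guessed a size for the gap.

Here the level is ωB97M-V/def2-TZVP//B3LYP-D3(BJ)/def2-SVP in the gas phase, energies are told in electronic energy and a barrier is measured from the separated molecules, save where something else is named. The blind forecast that the trifluoromethyl member would have the lower barrier holds: the barrier in electronic energy above the separated molecules at ωB97M-V/def2-TZVP//B3LYP-D3(BJ)/def2-SVP in the gas phase for the trifluoromethyl member, 7.3 kcal/mol, is lower than that for the methoxy member, 14.0 kcal/mol. On the size of the gap, the blind forecast of 2.0 kcal/mol for the gap by which the trifluoromethyl member would lie below the other, both barriers taken in electronic energy above the separated molecules at ωB97M-V/def2-TZVP//B3LYP-D3(BJ)/def2-SVP in the gas phase, came out 4.7 kcal/mol too small. What, then, does the one group do to the barrier? The barrier in electronic energy above the separated molecules at ωB97M-V/def2-TZVP//B3LYP-D3(BJ)/def2-SVP in the gas phase of the trifluoromethyl member lies 6.7 kcal/mol below that of the methoxy member. And at the level that supplied the geometries? The barrier in electronic energy above the separated molecules at B3LYP-D3(BJ)/def2-SVP in the gas phase for the methoxy member, 6.6 kcal/mol, is higher than that for the trifluoromethyl member, 0.8 kcal/mol. Where does each member end? The reaction energy in electronic energy between the separate, relaxed molecules of the two sides at ωB97M-V/def2-TZVP//B3LYP-D3(BJ)/def2-SVP in the gas phase for the methoxy member, -35.5 kcal/mol, is higher than that for the trifluoromethyl member, -40.0 kcal/mol.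

A sceptic now wants to look inside the transition states, and two terms need defining: charges are IAO charges and bond orders are Wiberg bond orders in the IAO basis, at B3LYP-D3(BJ)/def2-SVP. Where on the path do these saddle points stand? The transition state is early in both members. The varied group sits at one end of C3-C2, the bond to ask about next. Does it stand apart from O7-C8 in either member? At the transition state of the methoxy member, C3-C2 and O7-C8 are about equally far along, and at the transition state of the trifluoromethyl member, O7-C8 and C3-C2 are about equally far along. The two members are about the same in the share of its change in bond order that C3-C2 has made, the share of its change in bond order that O7-C8 has made and the charge on O7, all at the transition state.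

What differs, then? The charges can be asked for atom by atom. At C2, the atom that carries the group, the charge on C2 at the transition state of the trifluoromethyl member, -0.26 e, is more negative than that at the transition state of the methoxy member, 0.02 e. On C3, across the forming bond, the charge on C3 at the transition state of the methoxy member, -0.22 e, is more negative than that at the transition state of the trifluoromethyl member, -0.17 e. One atom is still open: C8, the atom that O7 reaches. The charge on C8 at the transition state of the methoxy member, -0.08 e, is more negative than that at the transition state of the trifluoromethyl member, -0.03 e. Does the charge on C8 go along with the barrier in this pair?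

In this pair the lower barrier in electronic energy above the separated molecules at ωB97M-V/def2-TZVP//B3LYP-D3(BJ)/def2-SVP in the gas phase goes with the less negative charge on C8 at the transition state.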